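Question: for the rearrangement `CS[C:3]([O:5][CH2:9][CH:6]=[CH2:7])=[CH2:8]>>CS[C:3](=[O:5])[CH2:8][CH2:7][CH:6]=[CH2:9]`, follow the changing bonds along the computed path and state where the transition state lies and how high the barrier is.

Answer. The reactant `CS[C:3]([O:5][CH2:9][CH:6]=[CH2:7])=[CH2:8]` is read off as drawn. C3 carries three things: a methylthio group, the terminal methylene C8 through a double bond, and the oxygen O5. O5 is joined to the methylene C9, C9 to C6, and C6 is doubly bonded to the terminal methylene C7. The chain C8, C3, O5, C9, C6, C7 thus has a double bond at each end and the carbon-oxygen single bond O5-C9 in its middle. In the product `CS[C:3](=[O:5])[CH2:8][CH2:7][CH:6]=[CH2:9]` the methylthio group still sits on C3, but O5 is now a carbonyl oxygen, and C8 is a saturated methylene linked to C7.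

Comparing the two drawings gives the list of changes. C8-C7 forms. O5-C9 breaks. C3-O5 rises to a double bond, and so does C9-C6. C8-C3 drops to a single bond, and C6-C7 does likewise. At the transition state the reacting atoms form a ring of six atoms, in the chair shape.

Three things are open. Do these changes run in one stage or in several? Where on the path does the transition state lie, and how do C8-C7 and O5-C9 stand there? How high is the barrier?

Two conventions are needed. On the bonds, by bond order is meant the Wiberg bond order in the IAO basis. On the energies, unless something else is named, an energy here is an electronic energy at B3LYP-D3(BJ)/def2-SVP in the gas phase, and a barrier is counted from the minimum at the reactant end of the path.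

As to the course of the path, along the path the bonds change in one stage. The two bonds to watch are therefore the ones drawn as forming and breaking, and the place to look is the distance between the two terminal methylene carbons against the distance from O5 to its allylic carbon. On the way up, 23% into the stretch of the path in which the bonds change, the electronic energy at B3LYP-D3(BJ)/def2-SVP in the gas phase stands at 15.4 kcal/mol above the minimum at the reactant end of the path; C8-C7 is 2.54 Å long (bond order 0.14), O5-C9 is 1.69 Å long (0.68).

The next thing to locate is the top of the energy profile. In the calculation, the transition state lies at 37% of the stretch of the path in which the bonds change, and judged by how far the bond changes have come, the transition state is early. How do the two bonds compare at that place? The computed bond orders show that at the transition state, C8-C7 is less advanced than O5-C9.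

The height of that top is the barrier asked for. The path itself has a barrier of 18.6 kcal/mol in electronic energy above the minimum at the reactant end of the path at B3LYP-D3(BJ)/def2-SVP in the gas phase. A single-point energy on the same geometries yields a barrier of 24.4 kcal/mol in electronic energy above the minimum at the reactant end of the path at ωB97M-V/def2-TZVP//B3LYP-D3(BJ)/def2-SVP in the gas phase.

What remains is the product end, where the thing to inspect is whether C8 and C7 stand at bonding distance and how distant O5 is from C9. There, 98% into the stretch of the path in which the bonds change, the electronic energy at B3LYP-D3(BJ)/def2-SVP in the gas phase stands at 17.5 kcal/mol below the minimum at the reactant end of the path; C8-C7 is 1.66 Å long (bond order 0.91), O5-C9 is 2.41 Å long (0.04).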